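`COC(=O)c1ccc([C@H:4]2[CH2:7][C:2](C(F)(F)F)=[N:8]2)cc1>>COC(=O)c1ccc(/[CH:4]=[N:8]\[C:2](C(F)(F)F)=[CH2:7])cc1`

`CO[C@@H:4]1[CH2:7][C:2](C(F)(F)F)=[N:8]1>>CO/[CH:4]=[N:8]\[C:2](C(F)(F)F)=[CH2:7]`

The pair shown is made of two reactions of a single class: from left to right as drawn, a four-electron ring opening of a 1-azetine each time.

Both members start from the same core. On the left-hand side of each stands a four-membered ring of one nitrogen and three carbons, with a trifluoromethyl group on one of the carbons. Labelled in turn, the ring atoms are C2, C7, C4 and N8; the trifluoromethyl group is on C2, C7 is a methylene, C4 carries one hydrogen, and C2-N8 is the double bond of the ring. On the right-hand side of each stands an open chain of those atoms, linked in the sequence C7, C2, N8, C4, with C7 now a terminal methylene. I read the change off the drawing bond by bond. C7-C4 breaks, and the ring is open. C2-N8 drops to a single bond. C7-C2 rises to a double bond, and N8-C4 rises to a double bond. The one group that is changed sits on C4, itself an atom whose bonds change. In the 4-(methoxycarbonyl)phenyl member it is a benzene ring joined to C4 through one ring carbon, with the ester group para to that carbon. In the methoxy member it is a methoxy group joined to C4 through its oxygen. On the right-hand side each group is still on C4, which is then the end of the chain.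

Reaction energies are ranked with their signs, the more negative being the lower, and not ranked at 1.0 kcal/mol or less apart; gas phase and electronic energy are common to the four reaction energies; one definition serves both members: right-hand side less left-hand side, taken between the reactant and the product, each at its lowest located minimum; the structures of reactants and products were optimised once, at B3LYP-D3(BJ)/def2-SVP, and both levels use them.

The 4-(methoxycarbonyl)phenyl member has a reaction energy of -5.4 kcal/mol at M06-2X/def2-TZVP, the methoxy member one of -11.0 kcal/mol, so that the methoxy member lies 5.6 kcal/mol lower.

For the reaction energy at ωB97M-V/def2-TZVP the calculation returns -3.1 kcal/mol for the 4-(methoxycarbonyl)phenyl member and -8.5 kcal/mol for the methoxy member: a difference of 5.4 kcal/mol, and the methoxy member lies lower.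

The methoxy member's reaction energy less the 4-(methoxycarbonyl)phenyl member's equals the energy of an exchange on paper, in which the methoxy member's reaction runs forwards and the 4-(methoxycarbonyl)phenyl member's backwards.

The shifts from M06-2X/def2-TZVP to ωB97M-V/def2-TZVP are +2.3 kcal/mol (the 4-(methoxycarbonyl)phenyl member) and +2.5 kcal/mol (the methoxy member): the difference goes from -5.6 kcal/mol to -5.4 kcal/mol, a change of 0.2 kcal/mol.

From 336 reactions of this class 399 pairs were formed and counted: this change of level shifts a reaction energy by 2.1 kcal/mol and the difference within a pair by 0.2 kcal/mol, median sizes; in eight pairs out of ten the difference changes by at most 0.6 kcal/mol; ranking is possible at M06-2X/def2-TZVP for 296 pairs: at ωB97M-V/def2-TZVP the ranking comes out the same in 273, opposite in none, too close to call in 23; this pair was itself counted.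

If the pair is a new one of this class, take the difference as it stands at M06-2X/def2-TZVP and use that value at ωB97M-V/def2-TZVP: eight pairs out of ten stay within 0.6 kcal/mol; the lower member stays the lower in 273 of 296 pairs that can be ranked; the 0.2 kcal/mol of a difference compares with 2.1 kcal/mol for a reaction energy on its own: at least double; the accuracy of either level is not what these counts test.

Carried over unchanged, this pair's difference would be off by 0.2 kcal/mol, within the 0.6 kcal/mol allowed; the ranking is the same both times: the methoxy member lies lower at M06-2X/def2-TZVP and at ωB97M-V/def2-TZVP.

How often such an estimate holds was counted on some computed cases of the class; for further cases it may hold less often.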